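The forecaster saw the drawing and the list of bonds that change, with the level and the medium named, and it saw no number from any calculation. The drawing is this: `CO[C:4](=[CH2:6])/[C:2](C(F)(F)F)=[CH:9]\[CH3:8]>>CO/[C:4]([CH3:6])=[C:2](\C(F)(F)F)[CH:9]=[CH2:8]`.

As drawn, from left to right, this step is a [1,5]-sigmatropic hydrogen shift.

Reading the scheme the way one reads any scheme, H8 sits on C8, the methyl carbon at one end of the diene, and C6 is the methylene carbon at the other end. The H8-C8 bond breaks and the H8-C6 bond forms. C8-C9 rises to a double bond and so does C2-C4, while C9-C2 and C4-C6 each drop to a single bond. The methoxy group stands on C4 and the trifluoromethyl group on C2, and the two carbons that exchange the hydrogen carry neither group.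

The forecaster reasoned that the methoxy group on C4 would push electron density into the diene and make C6 a somewhat better acceptor. It reasoned that the trifluoromethyl group on C2 would withdraw density and slightly acidify the hydrogens on C8. The forecaster judged that these opposing effects would largely cancel, and it expected a barrier close to that of the bare parent shift. It thought the trifluoromethyl group might nudge the barrier upward a little in the compact geometry. It argued that the bridging hydrogen and the lost rotational freedom of a tight transition state would both add to the free energy barrier. The forecaster reasoned that the product would gain a tetrasubstituted double bond and lose a trisubstituted one, and it judged the step to be roughly balanced or mildly downhill. From that the forecaster inferred a central transition state, with both partial bonds to H8 stretched to about the same length. It expected the forming bond to C6 to be marginally longer than the breaking bond to C8.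

Now to the height of the climb. For everything that comes next, unless something else is named, barriers are counted from the reactant at its lowest located minimum and given in free energy (harmonic, 1 M), in the gas phase, at ωB97M-V/def2-TZVP//B3LYP-D3(BJ)/def2-SVP.

How much does the surrounding medium matter? In the calculation, going from the gas phase to the SMD (solvation model based on density) continuum model of acetonitrile at B3LYP-D3(BJ)/def2-SVP, in electronic energy, moves the barrier, counted from the reactant at its lowest located minimum, by 0.6 kcal/mol: the two values count as about the same. Likewise, going from the gas phase to the SMD (solvation model based on density) continuum model of toluene at B3LYP-D3(BJ)/def2-SVP, in electronic energy, moves the barrier, counted from the reactant at its lowest located minimum, by 0.3 kcal/mol: the two values count as about the same.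

Now the climb itself, method by method. In the calculation, on the geometries optimised at B3LYP-D3(BJ)/def2-SVP, the saddle point's and those of the minima on both sides, the barrier in free energy (harmonic, 1 M) above the reactant at its lowest located minimum in the gas phase comes to 32.7 kcal/mol at B3LYP-D3(BJ)/def2-SVP, 34.3 kcal/mol at B3LYP-D3(BJ)/6-31G(d), 36.9 kcal/mol at M06-2X/6-311+G(d,p), 36.7 kcal/mol at ωB97X-D/def2-TZVP and 37.3 kcal/mol at ωB97M-V/def2-TZVP. The blind forecast of 37.0 kcal/mol for the barrier in free energy (harmonic, 1 M) above the reactant at its lowest located minimum at ωB97M-V/def2-TZVP//B3LYP-D3(BJ)/def2-SVP in the gas phase turned out 0.3 kcal/mol too low, which counts as a hit.

Next comes the hydrogen in flight. Take the new bond on C6. The optimised structure has an H8-C6 distance of 1.43 Å at the transition state. The forecast of 1.44 Å for H8-C6 turned out 0.01 Å too long, which counts as a hit. The finished bond has an H8-C6 distance of 1.09 Å at the product end of the path.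

Now the bond that breaks. H8 begins on C8 with an H8-C8 distance of 1.10 Å at the reactant end of the path. The computed saddle point has an H8-C8 distance of 1.44 Å at the transition state. The forecast of 1.42 Å for H8-C8 turned out 0.02 Å too short, which counts as a hit. Side by side, H8-C6 at the transition state, 1.43 Å, and H8-C8, 1.44 Å, are about the same.

Lengths alone leave one question open: how far has each bond travelled? Here the charges are IAO charges and the bond orders are of Wiberg's kind, in the IAO basis, at B3LYP-D3(BJ)/def2-SVP. The computed structure carries H8-C6 with a bond order of 0.46 at the transition state and H8-C8 with a bond order of 0.45. Along the carbon chain stand C8-C9 with a bond order of 1.38 and C2-C4 with a bond order of 1.31. Beside them stand C9-C2 with a bond order of 1.46 and C4-C6 with a bond order of 1.33. Back on the hydrogen, H8-C6 stands at 49% of its change in bond order, and H8-C8 stands at 53% of its change in bond order. On average the two forming and breaking bonds stand at 51% of their change in bond order. The blind forecast that the transition state would be central holds: this is a central transition state.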